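`COC(=O)[c:3]1c(=O)o[cH:8][cH:1][cH:6]1.CCS[CH:5]=[CH2:4]`

The bonds to be made are C3-C5 and C8-C4, and you can read both from `COC(=O)[c:3]1c(=O)o[cH:8][cH:1][cH:6]1.CCS[CH:5]=[CH2:4]>>CCS[C@@H:5]1[C@@:3]2(C(=O)OC)C(=O)O[C@H:8]([CH:1]=[CH:6]2)[CH2:4]1`. And the bonds to be broken? As drawn, none goes entirely: every bond of the starting molecules is still there in the product, some of them with a changed order. Let us take the molecules one at a time. The left-hand partner, `COC(=O)c1cccoc1=O`, is a pyrone, a six-membered lactone ring of five carbons and one oxygen, and it carries a methyl ester group. The right-hand partner, `C=CSCC`, is an alkene with a sulfur atom on one of its carbons and an ethyl group on that sulfur. The product is the bridged lactone `CCS[C@H]1C[C@H]2C=C[C@]1(C(=O)OC)C(=O)O2`. The step drawn here, read from left to right, is a Diels-Alder reaction of a 2-pyrone with an alkene.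

Where does the pyrone react? At C3 and C8, the two ends of its diene, which runs C3, C6, C1, C8. Walk around the ring from C3: you meet the lactone carbonyl carbon, then the ring oxygen, then C8, C1 and C6, and so you come back to C3. C3 carries the methyl ester group and no hydrogen, and the lactone carbonyl carbon stands beside it. C8 carries one hydrogen and is bonded to the ring oxygen. C1 and C6 carry one hydrogen each.

What about the alkene? C5 bears the ethylthio group and one hydrogen, and C4 is the methylene end, with two hydrogens. So the new bond C3-C5 joins the ring carbon with the ester group to the alkene carbon with the sulfur, and the new bond C8-C4 joins the ring carbon beside the oxygen to the methylene end.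

Now the bonds that change their order. C5-C4 drops to a single bond. C3-C6 and C1-C8 each drop to a single bond, and C6-C1 rises to a double bond.

What do C3 and C8 look like in the product? C3 has four carbon neighbours: the ester carbon, the lactone carbonyl carbon, C5 and C6. C8 has the ring oxygen, C1, C4 and its hydrogen. Three two-atom bridges link C3 and C8: C6 and C1, then C5 and C4, then the lactone carbonyl carbon and the ring oxygen. The ester group and the ethylthio group end up on neighbouring carbons, C3 and C5.

At B3LYP-D3(BJ)/def2-SVP in the gas phase: electronic energies, counted from the complex of the two partners; a bond's progress is the share made of its change in Wiberg bond order between the path's two ends. The step has a barrier of 18.0 kcal/mol and a reaction energy of -16.1 kcal/mol. The saddle point in numbers: C3-C5 2.88 Å (bond order 0.14) and C8-C4 1.89 Å (bond order 0.56). On the mean the two forming bonds have come 36% of their way at the saddle point; the 181 steps of its class computed alike show a median of 40%, eight of ten between 37% and 43%: this step lies at the lower edge of that span, within a point of its end. Halved at the median of their reaction energies, -14.4 kcal/mol, these steps show a median of 40% at the saddle points of the more downhill half and of 41% in the other half: within a point of each other: in this class the two halves do not part; this step is of the more downhill half. Its class beside two others computed alike, in the order of their median reaction energies; each gives that median and the median of how far the bonds have come at the saddle points: 3,936 steps of the kind a Diels-Alder reaction: -35.1 kcal/mol, 35%; this step's own class, 181 steps: -14.4 kcal/mol, 40%; 189 steps of the kind a loss of dihydrogen from a five-membered ring (a 1,4-elimination across the ring): +10.5 kcal/mol, 47%. A next step of this step's class has 3 points to allow for around the class's median: eight of ten or more of its steps keep within that. On the same geometries the more reliable ωB97M-V/def2-TZVP gives this step a barrier of 22.2 kcal/mol and a reaction energy of -23.9 kcal/mol. At ωB97M-V/def2-TZVP the median reaction energy for this step's class would be about -21 kcal/mol in place of -14.4 kcal/mol.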